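What can be read off the drawing before any energy enters? The nitrone `COC(=O)C[N+:7](=[CH2:6])[O-:9]` meets the alkene `CS(=O)(=O)/[CH:1]=[CH:2]/C`, and the reaction as drawn is `COC(=O)C[N+:7](=[CH2:6])[O-:9].CS(=O)(=O)/[CH:1]=[CH:2]/C>>COC(=O)C[N:7]1[CH2:6][C@H:1](S(C)(=O)=O)[C@@H:2](C)[O:9]1`. On the nitrone, C6 is a bare methylene end and O9 carries the formal negative charge. The ester group stands one carbon away from N7. Two bonds form, C6-C1 and O9-C2, and the product is a ring of five atoms. C2 bears a methyl group in both reactions. What varies? The group on C1: methylsulfonyl in the alkene above, methyl in the partner `C/[CH:1]=[CH:2]/C`. That group stands directly on an atom that gains a bond, and next to C2.

What might be inferred from the structures alone? One would expect a methyl group on C1 to do nothing to lower the alkene's empty orbital, and the barrier should stay relatively high. The forecaster reasoned that a methylsulfonyl group would lower that orbital substantially, and that the nitrone's filled orbital would engage it far more strongly. The forecaster expected the methylsulfonyl member to have the lower barrier. The forecaster guessed a definite size for the gap between the two.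

Energies are given in electronic energy at ωB97M-V/def2-TZVP//B3LYP-D3(BJ)/def2-SVP in the gas phase and a barrier is counted from the separated molecules, unless something else is named. The blind forecast that the methylsulfonyl member would have the lower barrier holds: the barrier in electronic energy above the separated molecules at ωB97M-V/def2-TZVP//B3LYP-D3(BJ)/def2-SVP in the gas phase for the methylsulfonyl member, 1.1 kcal/mol, is lower than that for the methyl member, 12.8 kcal/mol. As for the size of the gap, the blind forecast of 4.0 kcal/mol for the gap by which the methylsulfonyl member would lie below the other, both barriers taken in electronic energy above the separated molecules at ωB97M-V/def2-TZVP//B3LYP-D3(BJ)/def2-SVP in the gas phase, came out 7.7 kcal/mol too small. The barrier in electronic energy above the separated molecules at ωB97M-V/def2-TZVP//B3LYP-D3(BJ)/def2-SVP in the gas phase of the methylsulfonyl member lies 11.7 kcal/mol below that of the methyl member. The geometries come with energies of their own: the barrier in electronic energy above the separated molecules at B3LYP-D3(BJ)/def2-SVP in the gas phase for the methylsulfonyl member, -7.4 kcal/mol, is lower than that for the methyl member, 7.1 kcal/mol.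

A gap between barriers does not yet say what the two transition states look like. C1 carries the changed group, and C6-C1 is the new bond at that atom. How long is it in each member? C6-C1 at the transition state of the methyl member, 2.14 Å, is shorter than that bond at the transition state of the methylsulfonyl member, 2.22 Å. And how far has it come? The bond orders are of Wiberg's kind, in the IAO basis, at B3LYP-D3(BJ)/def2-SVP. C6-C1 has made 41% of its change in bond order at the transition state of the methyl member, and C6-C1 has made 36% of its change in bond order at the transition state of the methylsulfonyl member.

Then the bond at C2, one atom along from the changed group. What is its length in each member? O9-C2 at the transition state of the methyl member, 2.20 Å, is longer than that bond at the transition state of the methylsulfonyl member, 1.99 Å. And its share of the change in bond order? The share of its change in bond order that O9-C2 has made at the transition state of the methyl member, 33%, is smaller than that at the transition state of the methylsulfonyl member, 42%. Where do the two transition states stand on the path? The transition state is early in both members. And where does the step end? The reaction energy in electronic energy between the separate, relaxed molecules of the two sides at ωB97M-V/def2-TZVP//B3LYP-D3(BJ)/def2-SVP in the gas phase for the methylsulfonyl member, -42.2 kcal/mol, is lower than that for the methyl member, -38.6 kcal/mol.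

Does the O9-C2 distance at the transition state go along with the barrier in this pair?

In this pair the lower barrier in electronic energy above the separated molecules at ωB97M-V/def2-TZVP//B3LYP-D3(BJ)/def2-SVP in the gas phase goes with the shorter O9-C2 distance at the transition state.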